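The bonds that have to change are read off `CC[C:9]1=[CH:5][CH2:4][C:7](=[O:3])[C@@H:2]1C>>CC/[C:9]([CH:5]=[CH2:4])=[CH:2]/C.[C-:7]#[O+:3]`: C4-C7 and C2-C7 break, and both are bonds of C7. As drawn, from left to right, this step is a cheletropic loss of carbon monoxide from a cyclic ketone to a diene.

The reactant `CC[C:9]1=[CH:5][CH2:4][C:7](=[O:3])[C@@H:2]1C` is a cyclic ketone with a ring of five atoms, running C9, C5, C4, C7, C2 and back to C9. C7 is the carbonyl carbon, double-bonded to O3, and its two ring neighbours are C4 and C2. C4 is a methylene carbon: it carries two hydrogens and is joined to C5. C2 carries one hydrogen and a methyl group, is joined to C9, and is a stereocentre as drawn. The ring double bond lies between C9 and C5. C5 carries one hydrogen, and C9 carries an ethyl group. Each of the two bonds that break thus joins C7 to a carbon next to one end of the ring double bond: a methylene carbon on one side, a methyl-bearing carbon on the other.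

Breaking C4-C7 and C2-C7 takes C7 and O3 out of the ring as one unit, `[C-:7]#[O+:3]`, drawn with a negative formal charge on C7 and a positive one on O3. The reactant bears no formal charges. C7-O3, a double bond in the ketone, is a triple bond in carbon monoxide. The remaining seven carbon atoms make up the diene `[CH2:4]=[CH:5]/[C:9](=[CH:2]\C)CC`. In it, C4-C5 rises to a double bond and C9-C2 rises to a double bond, while C5-C9 drops to a single bond. C4 is now a methylene end of the diene. C5 keeps its hydrogen, C9 keeps its ethyl group, and C2 keeps its hydrogen and its methyl group. The stereocentre at C2 is gone, and the C9-C2 double bond is drawn with a defined geometry. No hydrogen moves between carbons, and one molecule gives two.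

A bond's progress is the share made of its change in Wiberg bond order from end to end of the path; the energies, electronic, in the gas phase, at B3LYP-D3(BJ)/def2-SVP, count from the minimum at the reactant end of the path. The step has a barrier of 56.3 kcal/mol and a reaction energy of +29.0 kcal/mol. At the saddle point C4-C7 measures 2.22 Å (bond order 0.35) and C2-C7 measures 2.08 Å (bond order 0.41). At the saddle point the two breaking bonds have come 60% of their way on the mean; its class, 333 steps computed alike, has a median of 58%, with eight of ten from 56% to 60%: this step lies at the upper edge of that span, within a point of its end. Halved at the median of their reaction energies, +28.4 kcal/mol, these steps show a median of 57% at the saddle points of the less uphill half and of 58% in the other half: within a point of each other: in this class the two halves do not part; this step is of the more uphill half. From class to class: of the 87 classes computed alike, the third whose median reaction energies are the most downhill (-107.9 kcal/mol to -31.5 kcal/mol) has its classes' saddle points at a median of 27%, the middle third 39%, the third at the uphill end (-9.5 kcal/mol to +39.7 kcal/mol) 51%; this step's class, at +28.4 kcal/mol, is of the last third; for related steps textbooks know this direction, the more downhill the earlier the saddle point, as the Hammond postulate. Eight of ten or more of the steps of this step's class keep within 2 points of its median; allow for as much on a next step of the class.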